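The bonds to make and break can be read off this drawing: `C[CH3:7].C[C-:1]=[N+:3]=[C:4]=O>>C/[CH:1]=[N:3]/[C:4](=O)[CH2:7]C`. What changes in this step is this: a carbon-carbon bond forms, a carbon-hydrogen bond forms, a carbon-hydrogen bond breaks and a carbon-nitrogen double bond becomes a single bond; the class of this step holds steps that start from two molecules, taken from a public data set and computed anew, that share one pattern of such changes with it. The sorting looks at the changing bonds and at which of them share an atom, at nothing beyond in the molecules; the members hold up to 9 non-hydrogen atoms. C7-C4 and C1-H7 have to be made and C7-H7 has to be broken, so the ethane is split across the other molecule, its hydrogen H7 going to C1 and the rest of it, an ethyl group, going to C4. C4-N3 drops to a single bond in the same step. Ethane brings no functional group, just single bonds: C7 is one of its two carbons and carries a methyl group and three hydrogens, H7 among them. The other molecule is an open chain with double bonds drawn all the way from C1 through N3 and C4 to a terminal oxygen. C1 bears a methyl group, no hydrogen and a formal negative charge; N3 bears a formal positive charge; C4 has nothing on it beyond its double bonds to N3 and to that oxygen. New in the product are the former H7 on C1, next to the methyl group, and the ethyl group on C4, next to the oxygen, and both formal charges are gone. At the saddle point the reacting atoms C1, N3, C4, C7 and H7 form a ring of five atoms. Counted from the separated molecules: electronic energies, gas phase, geometries from B3LYP-D3(BJ)/def2-SVP throughout. 16.1 kcal/mol at B3LYP-D3(BJ)/def2-SVP, 19.9 kcal/mol at ωB97M-V/def2-TZVP: this step's barrier moves by +3.8 kcal/mol between the two. Among the 54 steps of its class computed alike the median move is +3.3 kcal/mol; between +0.2 kcal/mol and +5.4 kcal/mol lie eight of ten: this step lies inside that span. For a next step computed alike expect the barrier at ωB97M-V/def2-TZVP within 3.1 kcal/mol of its barrier at B3LYP-D3(BJ)/def2-SVP plus the class's median: the sum lay that near in eight of ten or more of the steps counted. For this step the sum of 16.1 kcal/mol and the median is 19.4 kcal/mol; the barrier at ωB97M-V/def2-TZVP is 19.9 kcal/mol, 0.5 kcal/mol away, within the allowance; without the median the distance is 3.8 kcal/mol. The 54 steps counted include this step.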